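On the reacting atoms of `CO/[CH:4]=[CH:8]/CCC/[CH:9]=[CH:1]/[C:7](C(F)(F)F)=[CH2:2]>>CO[C@H:4]1[CH2:2][C:7](C(F)(F)F)=[CH:1][C@@H:9]2CCC[C@@H:8]21`, a methoxy group sits on C4 and a trifluoromethyl group sits on C7. C4 belongs to the double bond C4-C8, and C8 carries a chain of three methylene groups. That chain ends at C9, the outer carbon of a diene made of the double bonds C1-C9 and C2-C7. C1 lies between C9 and C7, and C2 is a methylene end with no substituent.

Which bonds does the product demand? In the product, C4 is bound to C2 and C8 is bound to C9. So C2-C4 forms and C9-C8 forms, two bonds in the same step, and none breaks. Both double-bond units belong to one molecule, so the chain of three methylene groups stays attached throughout.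

Which rings result? Going round from C4 through C2, C7, C1, C9 and C8 and back to C4 gives a six-membered ring in the product. The three methylene carbons, with C8 and C9, make up a five-membered ring, and the two rings share the C9-C8 bond.

Where do the substituents end up? The trifluoromethyl group stays on C7, which now carries the one ring double bond of the product. The methoxy group stays on C4, now a ring carbon next to the methylene carbon C2. C4, C8 and C9 are drawn as stereocentres in the product.

How high is the barrier to this closure?

Energies are electronic, at B3LYP-D3(BJ)/def2-SVP; the barrier is counted from the minimum at the reactant end of the path; each number in a solvent rests on single points at the gas-phase geometries and is set against the gas phase; 0.5 kcal/mol or less counts as about the same. The calculation finds a barrier of 22.9 kcal/mol in the gas phase.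

The conductor-like model lowers the barrier by 0.2 kcal/mol in acetonitrile and lowers it by 0.1 kcal/mol in toluene: both count as about the same as in the gas phase. SMD lowers the barrier by 0.4 kcal/mol in acetonitrile and lowers it by 0.3 kcal/mol in toluene: both count as about the same as in the gas phase. For each solvent the two continuum models, the conductor-like one and SMD, give barriers within 0.5 kcal/mol of each other.

The charges are IAO charges. The labelled atoms are the diene carbons C2, C7, C1 and C9 and the two carbons C4 and C8 of the methoxy-bearing double bond; at them C2-C4 and C9-C8 form, C7-C1 rises to a double bond, and C2-C7, C1-C9 and C4-C8 each drop to a single bond. Signs aside, the labelled atoms bear about as much charge at the transition state as at the reactant end of the path. In every 100 steps computed alike whose labelled atoms bear about as much charge, signs aside, at the transition state, acetonitrile in the conductor-like model lowers the barrier in 46, raises it in 18 and leaves it about the same in 36: this step belongs to the 36 with about the same barrier; in SMD acetonitrile leaves this step's barrier about the same.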